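How does this step run, and how close can a forecast made from the structures alone come to the calculation: `Br[C:3]([CH:6]=[CH2:4])=[CH2:5].c1coc(C[CH:2]=[O:9])n1>>Br[C:3]1=[CH:6][CH2:4][O:9][C@H:2](Cc2ncco2)[CH2:5]1`?

The forecaster thought of the bromodiene as a four-carbon unit ending in C5 and C4, with the aldehyde carbonyl, C2 and O9, as the two-atom partner. The step drawn here, read from left to right, is a hetero-Diels-Alder reaction of a diene with a heterodienophile. Partner A is `[CH2:4]=[CH:6][C:3](=[CH2:5])Br`, which bears C3, C4, C5 and C6, and partner B is `[O:9]=[CH:2]Cc1ncco1`, which bears C2 and O9.

Let us read the drawing slowly. C3 bears the bromine, and C2 bears the oxazolylmethyl group. Two bonds form, C5-C2 and C4-O9, so a six-membered ring closes. In the drawn product C3-C6 is a double bond, while C5-C3, C6-C4 and C2-O9 are single bonds.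

Now back to the reasoning from the structures. The forecaster judged the aldehyde unactivated, with nothing on C2 beyond the polarity of the carbonyl. It reasoned that the bromine on C3 should make C5 the more nucleophilic end. The forecaster expected the bond from C5 to C2 to lead the way and C4-O9 to stand noticeably longer at the transition state. The forecaster reasoned that an aldehyde carbonyl without a catalyst is a poor dienophile, which would make the climb a hard one. The forecaster pictured significant but incomplete bond formation at the saddle point, and it concluded that the transition state should sit central between reactants and product.

Let us hold all of this up to the calculation, one item at a time. The path has a single stage, and its saddle point has a single imaginary frequency of 537i cm-1. At the transition state the reacting atoms form a ring of six atoms, and the shape is exo.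

Take the carbon-carbon contact now: the optimised structure has C5-C2 at 2.08 Å at the transition state. The forecast of 2.05 Å for C5-C2 came out 0.03 Å too short, which counts as a hit.

At the oxygen end of the ring the structure has C4-O9 at 2.03 Å. The forecast of 2.35 Å for C4-O9 came out 0.32 Å too long. For scale, the path ends with C5-C2 at 1.53 Å at the product end of the path and C4-O9 at 1.41 Å.

Bond orders come next, and the charges are IAO charges and the bond orders are of Wiberg's kind, in the IAO basis, at B3LYP-D3(BJ)/def2-SVP. The bond order of C5-C2 at the transition state, 0.45, is larger than that of C4-O9, 0.35. C5-C2 has covered 46% of the way to its product bond order at the transition state, and C4-O9 has covered 35% of the way to its product bond order. On average the two forming bonds stand at 41% of their change in bond order. Within partner A the saddle point carries a bond order of 1.39 for C3-C6, a bond order of 1.41 for C5-C3 and a bond order of 1.48 for C6-C4. The carbonyl of partner B has a bond order of 1.46 for C2-O9. As to the place of the saddle point along the path, the blind forecast that the transition state would be central holds: the saddle point is central.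

Turning to the energies, energies are given in electronic energy at ωB97M-V/def2-TZVP//B3LYP-D3(BJ)/def2-SVP in the gas phase and a barrier is counted from the separated molecules, unless something else is named. On the orbital side, the gap from the HOMO of partner A to the LUMO of partner B at B3LYP-D3(BJ)/def2-SVP, 5.6 eV, and the gap from the HOMO of partner B to the LUMO of partner A at B3LYP-D3(BJ)/def2-SVP, 5.6 eV, are about the same. Bending each partner into its saddle-point shape has a price, and the electronic distortion energy of partner B at B3LYP-D3(BJ)/def2-SVP in the gas phase, 14.2 kcal/mol, is smaller than that of partner A, 25.7 kcal/mol. Against that price stands an electronic interaction energy of -21.3 kcal/mol between the two distorted partners at the transition state at B3LYP-D3(BJ)/def2-SVP in the gas phase. Over the whole step the calculation gives a reaction energy of -30.3 kcal/mol between the separate, relaxed molecules of the two sides, in electronic energy at ωB97M-V/def2-TZVP//B3LYP-D3(BJ)/def2-SVP in the gas phase.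

The climb itself comes out as a barrier of 18.5 kcal/mol above the separated molecules, in electronic energy at B3LYP-D3(BJ)/def2-SVP in the gas phase. Its companion figure is a barrier of 23.9 kcal/mol above the separated molecules, in electronic energy at ωB97M-V/def2-TZVP//B3LYP-D3(BJ)/def2-SVP in the gas phase. The blind forecast of 28.0 kcal/mol for the barrier in electronic energy above the separated molecules at ωB97M-V/def2-TZVP//B3LYP-D3(BJ)/def2-SVP in the gas phase came out 4.1 kcal/mol too high.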